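A: Start with the reactant as drawn, `C[CH:2]([CH3:7])[C:1](N)(N)[O:3]N`. C1 carries two amino groups and the aminooxy oxygen O3. Its neighbour C2 carries one hydrogen and two methyl groups, and C7 is one of those methyl carbons.

B: And the product?

A: `C[C@@H:2]([O:3]N)[C:1](N)(N)[CH3:7]`. The oxygen now sits on C2 and the methyl carbon on C1, with the two amino groups where they were. The two groups have swapped places across the bond that joins C1 and C2.

B: Then name the bonds. C1-O3 breaks and C2-C7 breaks. C1-C7 forms and C2-O3 forms.

A: Yes, and C1, C2, O3 and C7 are the four reacting atoms, so the transition state has a ring of four atoms.

B: What would someone say who had only these drawings?

A: The forecaster reasoned that the two amino groups on C1 would share the positive charge that develops when the oxygen departs. It expected the stretching of C1-O3 to be the cheap opening of the path. The forecaster thought that the methyl group would then shift toward C1, and that this shift would be the bottleneck.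

B: On what grounds?

A: The forecaster argued that the shift would move the charge from a delocalised centre to C2, where it would find less support. It pictured the methyl group bridging at the saddle point, with C2-C7 expected to change before C2-O3. The oxygen should then capture C2 in a second stage. So the forecaster expected two stages through one transition state, and it expected that state to be central. The forecaster judged that the cheap opening would offset part of the cost of the methyl shift when it guessed the barrier.

B: Then follow the path itself. Which conventions apply?

A: For the energies, barriers are counted from the minimum at the reactant end of the path; unless something else is named they are given in electronic energy, in the gas phase, at B3LYP-D3(BJ)/def2-SVP. For the bonds, the bond orders are of Wiberg's kind, in the IAO basis.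

B: Take a point on the way up and look at the oxygen and at the methyl carbon.

A: 24% into the stretch of the path in which the bonds change, the electronic energy at B3LYP-D3(BJ)/def2-SVP in the gas phase stands at 21.3 kcal/mol above the minimum at the reactant end of the path; C1-C7 is 2.45 Å long (bond order 0.01), C2-O3 is 2.56 Å long (0.01), C2-C7 is 1.54 Å long (0.99), C1-O3 is 2.10 Å long (0.42).

B: Next I want the top, with all four bonds of the ring side by side.

A: 68% into that stretch the energy stands at 82.4 kcal/mol; C1-C7 is 2.24 Å long (bond order 0.27), C2-O3 is 2.04 Å long (0.32), C2-C7 is 2.20 Å long (0.36), C1-O3 is 2.46 Å long (0.04).

B: What is the sequence for the two bonds that break?

A: Here along the path C2-C7 lags behind C1-O3.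

B: And the methyl bond against the new bond to oxygen?

A: The blind forecast that C2-C7 would change before C2-O3 along the path has the numbers leaning in its favour: they put C2-C7 ahead, though not by enough on every measure for a firm call.

B: Where does that leave the saddle point among the bond changes?

A: On its position, the forecast that the transition state would be central holds: judged by how far the bond changes have come, the transition state is central.

B: How many stages does the path have?

A: The forecast that the path would run in two stages does not hold: the path runs in one stage.

B: Now the height of the climb.

A: The path's own top corresponds to a barrier in electronic energy above the minimum at the reactant end of the path at B3LYP-D3(BJ)/def2-SVP in the gas phase that comes to 82.4 kcal/mol. A single-point energy on the same geometries yields a barrier in electronic energy above the minimum at the reactant end of the path at ωB97M-V/def2-TZVP//B3LYP-D3(BJ)/def2-SVP in the gas phase that comes to 89.7 kcal/mol.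

B: And set against the estimate made from the drawings?

A: As to the height, the blind forecast of 38.0 kcal/mol for the barrier in electronic energy above the minimum at the reactant end of the path at B3LYP-D3(BJ)/def2-SVP in the gas phase came out 44.4 kcal/mol too low.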